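What the forecaster could see were the structures of one step, the bonds that change and the question asked; what it could not see was any number of the calculation. The step as drawn is `o1c2c(c(O)cc(c2c(c(O)c1-c1cc(O)c(O)cc1)=O)O)C[N:5](C[C@H]1OCCC1)CCC[CH2:9][Br:8]>>O=c1c(c(oc2c1c(cc(c2C[N+:5]1(CCC[CH2:9]1)C[C@H]1OCCC1)O)O)-c1ccc(O)c(c1)O)O.[Br-:8]`. In kind, the step is a displacement of bromide by an amine of the same chain, which closes a ring. In the reactant N5 carries three carbon groups, and one of them is a four-carbon chain whose terminal carbon C9 bears Br8. Two bonds change: N5-C9 forms and C9-Br8 breaks. The drawn product holds a five-membered ring around a positively charged nitrogen, beside a bromide ion.

The forecaster reasoned that a neutral molecule gives a separated cation and anion here, and it expected heavy charge separation at the transition state. The forecaster reasoned that this should raise the cost of the step. The forecaster thought the tether should make ring closure cheap, since few rotors need freezing. The forecaster reasoned that the neighbouring phenol hydroxyl would bind the N5 lone pair in the reactant, and that giving up this contact would raise the barrier. The forecaster expected the hydroxyl groups and the large polarisable frame to ease the developing charge on bromide. The forecaster concluded that the barrier would be set by the balance of these effects. The forecaster argued that charge separation should push the transition state late. A late transition state would have C9-Br8 well stretched and N5-C9 close to a finished ammonium bond.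

The energies and geometries were taken from OrbMol v2, a neural network potential. The zero is the starting minimum, in gas-phase free energy (298 K and 1 atm, Grimme's treatment of low modes), save where noted. For this ring closure, the computation returns a barrier of 30.9 kcal/mol. The blind guess of 23.0 kcal/mol for the barrier came out 7.9 kcal/mol too low. For the step as a whole, the computed energies give a 2.5 kcal/mol reaction energy between the path's two minima, the products staying together as an ion pair. One starting conformer underlies the barrier.

The geometry comes next. Wiberg bond orders were taken from GFN2-xTB. The saddle point shows a bond order of 0.35 for N5-C9 at the saddle point and a bond order of 0.51 for C9-Br8. The optimised product has an N5-C9 length of 1.54 Å at the path's product end. In the saddle-point structure, the same bond appears as N5-C9 at 2.03 Å at the transition state. The guess of 2.05 Å for N5-C9 came out 0.02 Å too long. Even so, by both order and length, N5-C9 is less fully formed than the nearly finished bond forecast for a late transition state. The reactant has C9-Br8 of length 1.95 Å at the start of the path, and the saddle-point structure has a C9-Br8 distance of 2.55 Å at the transition state. As to the bond to bromine, the guess of 2.60 Å for C9-Br8 proved 0.05 Å too long. The potential was fitted to ωB97M-V with def2-TZVPD. The uphill reaction energy belongs to the gas phase. A polar solvent stabilises the ammonium and bromide ions, and there such a ring closure runs downhill.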